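Which bonds have to be made and broken in `N#C[C:4]#[CH:9].C[BH:7]C>>C[B:7](C)[C:4](C#N)=[CH2:9]`?

The step drawn here, read from left to right, is a hydroboration of an alkyne by a free monomeric borane, boron and hydrogen adding to one side over four centres.

The new bonds are C4-B7 and C9-H7, and the bond that is gone is B7-H7. H7 passes from B7 to C9. C4-C9 is drawn as a triple bond on the left and as a double bond on the right.

What are the two molecules on the left? `[CH:9]#[C:4]C#N` is a terminal alkyne: C9 carries one hydrogen, and C4 carries a cyano group. `C[BH:7]C` is dimethylborane, in which B7 carries two methyl groups and H7.

What is the molecule on the right? `[CH2:9]=[C:4](C#N)[B:7](C)C` is an alkene with a boron substituent. C4 carries B7 and the cyano group, both on the one alkene carbon. C9 is a methylene end with two hydrogens, one of them the former H7. B7 carries two methyl groups and C4.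

One set of geometries, optimised at B3LYP-D3(BJ)/def2-SVP, serves both levels; the energies are electronic, in the gas phase; each reaction energy is taken between the separate, relaxed molecules of the two sides. At B3LYP/def2-SVP this step's reaction energy is -51.7 kcal/mol; at B3LYP-D3(BJ)/def2-SVP it is -56.9 kcal/mol; that is a shift of -5.2 kcal/mol. Among the 104 steps counted for this class, the shift has a median of -5.3 kcal/mol, eight of ten from -8.0 kcal/mol to -4.2 kcal/mol; this step is among those counted and lies inside that span. With a further step of this class in hand, the estimate of the reaction energy at B3LYP-D3(BJ)/def2-SVP is the value at B3LYP/def2-SVP less 5.3 kcal/mol, usually to within 2.7 kcal/mol, that span's farthest reach from its median; that margin is on the change of level alone. This step by the rule: -51.7 kcal/mol less 5.3 kcal/mol comes to -57.0 kcal/mol; the value computed at B3LYP-D3(BJ)/def2-SVP is -56.9 kcal/mol; the difference, 0.1 kcal/mol, is inside the margin.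

How often such an estimate holds was counted on some computed cases of the class; for further cases it may hold less often.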